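`C=C/[CH:4]=[C:9](CC)\[CH:3]=[CH:7]/[CH3:6]>>C=C[CH2:4]/[C:9](CC)=[CH:3]\[CH:7]=[CH2:6]`

`C=C/[CH:4]=[C:9](c1ccc(C(F)(F)F)cc1)\[CH:3]=[CH:7]/[CH3:6]>>C=C[CH2:4]/[C:9](c1ccc(C(F)(F)F)cc1)=[CH:3]\[CH:7]=[CH2:6]`

Taken from left to right as drawn, the one reaction is a [1,5]-sigmatropic hydrogen shift and so is the other.

The ethyl member and the 4-(trifluoromethyl)phenyl member share one open chain of five carbon atoms in the sequence C4, C9, C3, C7, C6, with a vinyl group on C4. On the left-hand side, each member is a triene with double bonds between C4 and C9 and between C3 and C7, and the vinyl group holds the remaining double bond. Here C6 is a methyl carbon that carries H6, and C4 bears one hydrogen. On the right-hand side, each member is again a triene. C6 is now a methylene end, and C4 is a methylene carbon that carries the former H6 and links the vinyl group to C9. The drawing is the same for both members: H6-C4 forms and H6-C6 breaks. C6-C7 rises to a double bond, and C3-C9 rises to a double bond. C7-C3 drops to a single bond, and C9-C4 drops to a single bond. The one group changed from member to member is the substituent on C9: an ethyl group in the ethyl member, a 4-(trifluoromethyl)phenyl group in the 4-(trifluoromethyl)phenyl member. On each side this group stands on C9, an atom whose bonds change. C9 is bonded directly to C4, the carbon that carries H6 on the right-hand side, and lies three bonds from C6, the carbon that carries H6 on the left-hand side.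

A difference of 1.0 kcal/mol or less is too close to call; above that, the lower reaction energy is the more negative or less positive one; a reaction energy is, for both members, the difference between the reactant and the product, each at its lowest located minimum, left-hand side subtracted from right-hand side; the four numbers rest on the structures optimised at B3LYP-D3(BJ)/def2-SVP; gas phase and electronic energy are common to the four reaction energies. The reaction energies at B3LYP-D3(BJ)/def2-SVP are 4.3 kcal/mol (the ethyl member) and 5.4 kcal/mol (the 4-(trifluoromethyl)phenyl member); the ethyl member's reaction energy is the lower of the two, by 1.1 kcal/mol. The ethyl member's reaction energy at ωB97M-V/def2-TZVP amounts to 3.3 kcal/mol, the 4-(trifluoromethyl)phenyl member's to 3.7 kcal/mol: too close to call, the difference being 0.4 kcal/mol. Run the 4-(trifluoromethyl)phenyl member's reaction forwards and the ethyl member's backwards, on paper: the energy of that exchange is the 4-(trifluoromethyl)phenyl member's reaction energy less the ethyl member's. As the level changes, the ethyl member's reaction energy shifts by -1.0 kcal/mol, the 4-(trifluoromethyl)phenyl member's by -1.7 kcal/mol: the difference goes from +1.1 kcal/mol to +0.4 kcal/mol, a change of 0.7 kcal/mol. The count for this class covers 146 pairs built from 105 reactions: the median sizes are 1.9 kcal/mol for the shift of a reaction energy and 0.7 kcal/mol for the change of a difference; in eight pairs out of ten the change stays at 1.6 kcal/mol or less; a lower member is named at B3LYP-D3(BJ)/def2-SVP in 81 pairs; at ωB97M-V/def2-TZVP that member stays lower in 57, gives way in none, and the call is too close in 24; that count includes this pair. If a further pair from the class is to be judged, no correction is applied: the difference at B3LYP-D3(BJ)/def2-SVP is taken over at ωB97M-V/def2-TZVP, and eight times out of ten that misses by 1.6 kcal/mol or less; of the 81 ranked pairs the ranking survives in 57; single reaction energies are shifted at least twice as much, 1.9 kcal/mol against 0.7 kcal/mol in the median; the accuracy of either level is not what these counts test. Held against that rule, this pair's difference changes by 0.7 kcal/mol, within the rule's 1.6 kcal/mol; the ranking that can be given at B3LYP-D3(BJ)/def2-SVP, with the ethyl member lower, is too close to call at ωB97M-V/def2-TZVP.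

How often such an estimate holds was counted on some computed cases of the class; for further cases it may hold less often.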